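`C[C:7]#[N+:8][O-:1].O=[N+]([O-])/[CH:2]=[CH:3]/C(F)(F)F>>C[C:7]1=[N:8][O:1][C@H:2]([N+](=O)[O-])[C@H:3]1C(F)(F)F`

`C[C:7]#[N+:8][O-:1].CC/[CH:3]=[CH:2]/[N+](=O)[O-]>>CC[C@@H:3]1[C:7](C)=[N:8][O:1][C@H:2]1[N+](=O)[O-]`

Taken from left to right as drawn, the one reaction is a 1,3-dipolar cycloaddition of a nitrile oxide to an alkene and so is the other.

The single change between the two reactions is the group on C3: the trifluoromethyl member carries a trifluoromethyl group there, the ethyl member an ethyl group. On the left-hand side of each reaction stand two molecules. One is the nitrile oxide, a chain of C7, N8 and O1 with a methyl group on C7, a positive formal charge on N8 and a negative one on O1. The other is an alkene, with C2 and C3 joined by a double bond and a nitro group on C2. On the right-hand side of each stands one molecule, a ring of five atoms: O1, N8, C7, C3 and C2. In both members two bonds form, C7-C3 and O1-C2, and these close the ring. C3-C2 drops to a single bond. C7-N8, triple on the left-hand side, is double on the right-hand side, and the formal charges on N8 and O1 are gone. No bond breaks. The changed group is bonded directly to C3 on both sides: on the left-hand side C3 is an alkene carbon, on the right-hand side a ring carbon and one end of the new bond C7-C3.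

Neither kind of energy has structures of its own: structures and harmonic frequencies are those of B3LYP-D3(BJ)/def2-SVP; the reaction energies compared come from the single level B3LYP-D3(BJ)/def2-SVP, for the gas phase; a difference of 1.0 kcal/mol or less is too close to call; above that, the lower reaction energy is the more negative or less positive one; either member's reaction energy is a difference between the separate, relaxed molecules of the two sides: right-hand side less left-hand side; the conditions behind a free energy are an ideal gas at 1 atm for each molecule, and 298.15 K; where two molecules become one, the free motion of two is traded for vibration in one, and the entropy so lost puts the reaction energy in free energy above the electronic one. In electronic energy the reaction energy of the trifluoromethyl member is -45.8 kcal/mol and that of the ethyl member -41.6 kcal/mol, so that the trifluoromethyl member lies 4.2 kcal/mol lower. The trifluoromethyl member's reaction energy in free energy amounts to -29.2 kcal/mol, the ethyl member's to -25.4 kcal/mol: a difference of 3.8 kcal/mol, and the trifluoromethyl member lies lower. The difference, the ethyl member's reaction energy less the trifluoromethyl member's, is what a formal exchange would cost or give: the ethyl member's reaction forwards together with the trifluoromethyl member's backwards. The trifluoromethyl member's reaction energy shifts by +16.6 kcal/mol between electronic energy and free energy; the ethyl member's shifts by +16.2 kcal/mol; the difference was +4.2 kcal/mol and becomes +3.8 kcal/mol: a change of 0.4 kcal/mol. From 961 reactions of this class 865 pairs were formed and counted: the median sizes are 17.2 kcal/mol for the shift of a reaction energy and 0.5 kcal/mol for the change of a difference; in eight pairs out of ten the change stays at 1.0 kcal/mol or less; a lower member can be named in electronic energy in 624 pairs: in free energy the same member is lower in 553, the other in none, and the call is too close in 71; this pair is part of that count. On a further pair from this class, take the difference as it stands in electronic energy and use that value in free energy: eight pairs out of ten stay within 1.0 kcal/mol; of the 624 ranked pairs the ranking survives in 553; for a single reaction energy the median shift is 17.2 kcal/mol, two times the difference's 0.5 kcal/mol or more; what is measured is the change of the kind of energy, not the error of the harmonic treatment. The rule, applied to this pair, misses by 0.4 kcal/mol, within the 1.0 kcal/mol allowed; and the trifluoromethyl member keeps the lower reaction energy from electronic energy to free energy.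

How often such an estimate holds was counted on some computed cases of the class; for further cases it may hold less often.

With the geometries unchanged, a better level, ωB97M-V/def2-TZVP, gives electronic reaction energies of -51.8 kcal/mol for the trifluoromethyl member and -49.0 kcal/mol for the ethyl member.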